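`C/[C:3](O)=[N:5]/[C:8](C)=[CH:6]\C`

Student: What happens in this step, and what barrier do two kinds of calculation give for it?

Tutor: Look at the groups on the drawing: a methyl group and a hydroxyl group sit on C3, a methyl group sits on C8, and a methyl group and a hydrogen sit on C6, in `C/[C:3](O)=[N:5]/[C:8](C)=[CH:6]\C>>C[C:3]1(O)[N:5]=[C:8](C)[CH:6]1C`. The bonds that change in this step: a carbon-carbon bond forms, a carbon-nitrogen single bond becomes a double bond, a carbon-carbon double bond becomes a single bond and a carbon-nitrogen double bond becomes a single bond; the members of its class, steps that start from one molecule, drawn from a public data set and recomputed here, share this pattern. For the class it counts which bonds change and which of them share an atom, nothing else in the molecule; no member has more than 10 non-hydrogen atoms. The reactant is one open-chain molecule with no ring. A carbon-nitrogen double bond, C3-N5, and a carbon-carbon double bond, C8-C6, stand on either side of the single bond C8-N5, and N5 has only C3 and C8 as neighbours. C3 and C6 are the two ends of this unit, and they are the atoms that join. C3-C6 forms, a new bond between the carbon with the hydroxyl group and the carbon with the hydrogen. C8-C6 drops to a single bond, C3-N5 drops to a single bond, and C8-N5 rises to a double bond. At the saddle point the reacting atoms form a ring of four atoms. The product is a ring of C3, N5, C8 and C6, in which C3 now bears four single bonds, to its methyl group, its hydroxyl group, N5 and C6, and C6 bears its methyl group, its hydrogen, C3 and C8.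

The geometries come from B3LYP-D3(BJ)/def2-SVP; the barriers, electronic energies in the gas phase, count from the minimum at the reactant end of the path. This step's barrier is 54.6 kcal/mol at B3LYP/def2-SVP and 53.8 kcal/mol at B3LYP-D3(BJ)/def2-SVP: it moves by -0.8 kcal/mol. That move has a median of -0.3 kcal/mol in its class (289 steps computed alike) and runs from -0.8 kcal/mol to +0.1 kcal/mol in eight of ten: this step lies at the lower edge of that span. The class's median move is small, -0.3 kcal/mol, so it is the allowance that counts; take the barrier at B3LYP/def2-SVP of a next step computed alike and add the median of its class; the barrier at B3LYP-D3(BJ)/def2-SVP should lie within 0.5 kcal/mol of that: in the class itself that held for eight of ten or more of the steps. This step itself: 54.6 kcal/mol at B3LYP/def2-SVP against 53.8 kcal/mol at B3LYP-D3(BJ)/def2-SVP, 0.8 kcal/mol apart; with the median added 54.3 kcal/mol, 0.5 kcal/mol apart: within the allowance. This step is one of the 289 steps counted.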